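`CC[C:4](=O)[CH2:1][CH2:5]C`

The bond C1-C4 of `CCCC(=O)CC`, which ties the propyl group to the carbonyl carbon, is one of the bonds that the opening step breaks. With labels the ketone reads `C[CH2:5][CH2:1][C:4](=O)[CH2:10][CH3:6]`. C4 is the carbonyl carbon, C1 the methylene group next to it on the propyl side, C5 the methylene group beyond C1, and H5 one of the hydrogens on C5. On the ethyl side stand C10, next to the carbonyl group, and the methyl carbon C6, with H10 and H6 on them. The first step leaves that side as drawn.

For each step there are three still pictures: the reactant side, the saddle point and the product side. The calculations say nothing on what lies between them. For the bonds, in step 1 C4-H5 forms and C5-H5 and C1-C4 break. The consequences can be read off the drawings. In the reactant C4 carries C1. In the product it carries H5 in that place and is the carbon of an aldehyde group. C1 and C5 are each short of one partner, and C1-C5 rises to a double bond. One molecule has become two: propene, `C=CC`, and propanal, `CCC=O`, with labels `C[CH:5]=[CH2:1]` and `O=[CH:4][CH2:10][CH3:6]`.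

At the saddle point the reacting atoms C4, C1, C5 and H5 form a ring of four atoms. How far has each of the three bonds come in that one picture? The geometry shows C4-H5 at 1.22 Å and C5-H5 at 1.70 Å and C1-C4 at 1.72 Å at the saddle point of step 1. For the electronic side a convention is needed: the charges are IAO charges and the bond orders are of Wiberg's kind, in the IAO basis, at B3LYP-D3(BJ)/def2-SVP on the data set's geometries. On that scale the calculation finds a bond order of 0.64 for C4-H5 at the saddle point of step 1, a bond order of 0.21 for C5-H5 and a bond order of 0.68 for C1-C4. The carbon-carbon bond that is drawn double in propene comes with a bond order of 1.18 for C1-C5. Is there a saddle point of another shape between these two sides? The data at hand hold only this one.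

The second step takes both products of the first step as its reactants. Which of several like atoms carries a label into the next step is our convention, no finding; otherwise an atom keeps its label throughout. The convention matters for propanal, where three hydrogens sit on C6 and two on C10. H6 and H10 are one of each.

For this entry, in step 2 C5-H10 and C1-H6 form and H10-C10 and H6-C6 break. In the reactants H10 and H6 sit on neighbouring carbons of the aldehyde. In the products they sit on the two carbons that propene draws with a double bond, the former H10 on C5 and the former H6 on C1. C10-C6 rises to a double bond, next to the aldehyde group, and C5-C1 drops to a single bond. The product side is acrolein, `C=CC=O`, and propane, `CCC`, with labels `O=[CH:4][CH:10]=[CH2:6]` and `C[CH2:5][CH3:1]`. There are two molecules on either side of this step, and the aldehyde group is drawn alike on both.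

At the saddle point the reacting atoms C5, H10, C10, C6, H6 and C1 form a ring of six atoms. Each of the two hydrogens sits between two carbons. Where does each one stand? The optimised structure has C5-H10 at 1.27 Å and C1-H6 at 1.52 Å and H10-C10 at 1.53 Å and H6-C6 at 1.24 Å at the saddle point of step 2. The two forming bonds come with a bond order of 0.57 for C5-H10 and a bond order of 0.34 for C1-H6. The two breaking bonds come with a bond order of 0.33 for H10-C10 and a bond order of 0.62 for H6-C6. The two carbon-carbon bonds of the ring show a bond order of 1.25 for C10-C6 and a bond order of 1.33 for C5-C1. These numbers describe one picture and say nothing on which hydrogen changes partners before which.

From the first structure to the last, by the labels: C4-H5, C5-H10 and C1-H6 are there at the end and were not at the start; C5-H5, C1-C4, H10-C10 and H6-C6 were there at the start and are not at the end.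

What remains is the height of each point.

The energies are electronic energies, without zero-point or thermal corrections; the level is B3LYP-D3/TZVP, the medium the gas phase; a barrier counts from the side before its step, each molecule optimised on its own. Bond orders and charges are ours, at B3LYP-D3(BJ)/def2-SVP on the RGD1 data set's geometries; the energies, at B3LYP-D3/TZVP, are the set's own; it tied each saddle point to its reaction by a trained classifier and reports no path followed from any of them at a DFT level. The data set computed each step by itself, as a separate entry. Laying them end to end is our doing: one entry's product side is the next entry's reactant side, and its energies in the two entries agree within 0.05 kcal/mol. Nothing in the numbers says that a molecule would take this road. The profile in kcal/mol, heights counted from the starting molecule: step 1, a barrier of 76.1 to a saddle point at 76.1, products at 27.5; step 2, a barrier of 41.7 to a saddle point at 69.2, products at 26.1. As to the last side, the end of this chain lies 26.1 kcal/mol above the starting molecule. As to the steps, judged by electronic energy, step 1 is the slowest step of this chain: its barrier, 76.1 kcal/mol, is the largest, and it is also the largest rise to any later saddle point. As to the top, no point of this chain lies higher than the saddle point of step 1, 76.1 kcal/mol above the starting molecule. For step 2, the saddle point of step 2 lies 69.2 kcal/mol above the starting molecule: the products of step 1 lie 27.5 kcal/mol above the starting molecule, and step 2's barrier of 41.7 kcal/mol comes on top of that.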